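`F[C:2]([CH:5]=[C:4]=[O:6])=[O:9].CO[C:8]#[CH:1]>>CO[c:8]1[o:9][c:2](F)[cH:5][c:4](=[O:6])[cH:1]1`

`Fc1c(F)c(F)c([C:2]([CH:5]=[C:4]=[O:6])=[O:9])c(F)c1F.CO[C:8]#[CH:1]>>CO[c:8]1[o:9][c:2](-c2c(F)c(F)c(F)c(F)c2F)[cH:5][c:4](=[O:6])[cH:1]1`

Taken from left to right as drawn, the one reaction is a [4+2] cycloaddition of an alpha-oxoketene with an alkyne to a 4H-pyran-4-one and so is the other.

The single change between the two reactions is the group on C2: a fluorine atom in the fluoro member, and a pentafluorophenyl ring, attached through one ring carbon, in the pentafluorophenyl member. On the left-hand side of each reaction stand two separate molecules. One is the alpha-oxoketene, a chain in which C2 carries the changed group, is double-bonded to O9 and is single-bonded to C5; C5 is joined by a double bond to C4, which is double-bonded to O6. The other is the alkyne, with a triple bond between C8 and C1; C8 bears the methoxy group and C1 a hydrogen atom. On the right-hand side stands one molecule with a six-membered ring. That ring runs O9, C2, C5, C4, C1, C8 and back to O9, with O6 as a carbonyl oxygen on C4. In both members two bonds form: O9-C8 and C4-C1. No bond is gone outright between any two atoms. O9-C2 drops to a single bond, C5-C4 drops to a single bond, C8-C1 drops to a double bond, and C2-C5 rises to a double bond. On both sides the changed group stands on C2, an atom whose bonds change; C2 is bonded to O9, one end of the new O9-C8, and is itself an end of neither new bond.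

The four reaction energies are electronic energies, computed for the gas phase; at neither level is a structure relaxed again: reactants and products stand as optimised at B3LYP-D3(BJ)/def2-SVP; lower means more negative or less positive, and a lower member is named only where the two differ by more than 1.0 kcal/mol; a reaction energy is, for both members, the difference between the separate, relaxed molecules of the two sides, left-hand side subtracted from right-hand side.

At B3LYP/def2-SVP the reaction energy of the fluoro member is -55.4 kcal/mol and that of the pentafluorophenyl member -69.9 kcal/mol; the pentafluorophenyl member's reaction energy is the lower of the two, by 14.5 kcal/mol.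

The fluoro member's reaction energy at B3LYP-D3(BJ)/def2-SVP amounts to -60.9 kcal/mol, the pentafluorophenyl member's to -75.9 kcal/mol: the pentafluorophenyl member is lower in reaction energy by 15.0 kcal/mol.

Subtracting the fluoro member's reaction energy from the pentafluorophenyl member's gives the energy of a formal exchange: the pentafluorophenyl member's reaction forwards, the fluoro member's backwards.

The fluoro member's reaction energy shifts by -5.5 kcal/mol between B3LYP/def2-SVP and B3LYP-D3(BJ)/def2-SVP; the pentafluorophenyl member's shifts by -6.0 kcal/mol; with its sign, the difference is -14.5 kcal/mol before and -15.0 kcal/mol after the change, 0.5 kcal/mol apart.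

For this class the count runs over 333 pairs, which draw on 229 reactions: 0.3 kcal/mol is the median size of a difference's change, 6.0 kcal/mol that of a reaction energy's shift; in eight pairs out of ten the change is 0.9 kcal/mol or less; 228 pairs can be ranked at B3LYP/def2-SVP, and at B3LYP-D3(BJ)/def2-SVP the ranking is unchanged in 212, reversed in none and lost, as too close, in 16; this pair is part of that count.

On a further pair from this class, take the difference as it stands at B3LYP/def2-SVP and use that value at B3LYP-D3(BJ)/def2-SVP: eight pairs out of ten stay within 0.9 kcal/mol; of the 228 ranked pairs the ranking survives in 212; the 0.3 kcal/mol of a difference compares with 6.0 kcal/mol for a reaction energy on its own: at least double; whether either level is right in itself, these counts do not say.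

The rule, applied to this pair, misses by 0.5 kcal/mol, within the 0.9 kcal/mol allowed; the pentafluorophenyl member stays the lower member, at B3LYP/def2-SVP and at B3LYP-D3(BJ)/def2-SVP.

How often such an estimate holds was counted on some computed cases of the class; for further cases it may hold less often.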